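`CS[CH:1]=[C:4]=O.CC(C)(C)OC[CH:8]=[O:2]`

Bonds to make: C1-C8 and C4-O2, in `CS[CH:1]=[C:4]=O.CC(C)(C)OC[CH:8]=[O:2]>>CS[C@H:1]1[C:4](=O)[O:2][C@H:8]1COC(C)(C)C`. As drawn, from left to right, this step is a [2+2] cycloaddition of a ketene with a carbonyl compound to a beta-lactone.

Left side, first molecule: the ketene `CS[CH:1]=[C:4]=O`. C1 carries one hydrogen and a methylsulfanyl group, attached through sulfur, and it is double-bonded to C4, the central ketene carbon, which is double-bonded in turn to its own oxygen. Left side, second molecule: the aldehyde `CC(C)(C)OC[CH:8]=[O:2]`. C8 is double-bonded to O2 and carries one hydrogen and a methylene group, and that methylene is tied through an ether oxygen to a tert-butyl group.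

Right side: one molecule, the beta-lactone `CS[C@H:1]1[C:4](=O)[O:2][C@H:8]1COC(C)(C)C`. C1-C8 is the new carbon-carbon bond, joining the substituted ketene end to the aldehyde carbon. C4-O2 is the new carbon-oxygen bond, joining the central ketene carbon to the aldehyde oxygen. C1-C4 drops to a single bond, and C8-O2 drops to a single bond. No pair of bonded atoms comes apart as drawn. The ring has four atoms, in the order C1, C4, O2, C8, with C4 as the carbonyl carbon of the lactone and O2 as the ring oxygen. C1 and C8 are both drawn as stereocentres.

The geometries come from B3LYP-D3(BJ)/def2-SVP and stay the same at both levels; each reaction energy is taken between the separate, relaxed molecules of the two sides; the energies are electronic, in the gas phase. This step's reaction energy reads -32.2 kcal/mol at M06-2X/def2-TZVP and -33.8 kcal/mol at ωB97M-V/def2-TZVP: the reaction energy shifts by -1.6 kcal/mol. Among the 383 steps counted for this class, the shift has its median at -1.7 kcal/mol; -2.2 kcal/mol to -1.2 kcal/mol holds eight of ten; this step, one of those counted, lies inside that span. On a further step of the class, the estimate of the reaction energy at ωB97M-V/def2-TZVP is the value at M06-2X/def2-TZVP less 1.7 kcal/mol, with a margin of 0.5 kcal/mol, as far as that span reaches from the median; that margin is on the change of level alone. For this step the rule yields -32.2 kcal/mol less 1.7 kcal/mol, that is -33.9 kcal/mol, against -33.8 kcal/mol at ωB97M-V/def2-TZVP; the difference, 0.1 kcal/mol, is inside the margin.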